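The ring partner is `O=c1o[cH:1][cH:8][cH:2][c:5]1F`, and its reacting atoms are C1 and C5. C1 carries a hydrogen and is bonded to the ring oxygen. C5 carries the fluorine and is bonded to the carbonyl carbon. In the first reaction the other partner is `[CH:9]#[CH:7]`, with one hydrogen each on C7 and C9. The reaction as drawn is `O=c1o[cH:1][cH:8][cH:2][c:5]1F.[CH:9]#[CH:7]>>O=C1O[C@H:1]2[CH:8]=[CH:2][C@:5]1(F)[CH:9]=[CH:7]2`. C5-C9 and C1-C7 are the new bonds. C2-C8 rises to a double bond, and C5-C2 and C8-C1 drop to a single bond. C9-C7, a triple bond as drawn, ends as a double bond.

What is changed? In the second reaction the hydrogen on C9 gives way to a 2-pyridyl group, as in `c1ccc([C:9]#[CH:7])nc1`. The full reaction is `O=c1o[cH:1][cH:8][cH:2][c:5]1F.c1ccc([C:9]#[CH:7])nc1>>O=C1O[C@@H:1]2[CH:8]=[CH:2][C@@:5]1(F)[C:9](c1ccccn1)=[CH:7]2`. The new group stands directly on an atom that gains a bond, and C7 keeps its hydrogen.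

What would one expect of this change? The forecaster reasoned that the bare alkyne would be a poor partner for the ring. It thought that a ring conjugated with the triple bond should tighten the orbital match between the two molecules. The forecaster expected that this ring would also delocalize any charge or radical character developing at C9. It judged that this gain should outweigh the distortion that the group would bring to the approach. The forecaster concluded that the 2-pyridyl member would have the lower barrier, and it guessed a size for the gap.

As for the energies, the level is ωB97M-V/def2-TZVP//B3LYP-D3(BJ)/def2-SVP in the gas phase and the energies are given in electronic energy, unless something else is named; a barrier is counted from the separated molecules. The blind forecast that the 2-pyridyl member would have the lower barrier holds: the barrier in electronic energy above the separated molecules at ωB97M-V/def2-TZVP//B3LYP-D3(BJ)/def2-SVP in the gas phase for the 2-pyridyl member, 19.1 kcal/mol, is lower than that for the hydrogen member, 21.3 kcal/mol. For the size of the gap, the blind forecast of 3.0 kcal/mol for the gap by which the 2-pyridyl member would lie below the other, both barriers taken in electronic energy above the separated molecules at ωB97M-V/def2-TZVP//B3LYP-D3(BJ)/def2-SVP in the gas phase, came out 0.8 kcal/mol too large, which counts as a hit. In the calculation, the barrier in electronic energy above the separated molecules at ωB97M-V/def2-TZVP//B3LYP-D3(BJ)/def2-SVP in the gas phase of the 2-pyridyl member lies 2.2 kcal/mol below that of the hydrogen member. The two barriers can be set side by side once more: the barrier in electronic energy above the separated molecules at B3LYP-D3(BJ)/def2-SVP in the gas phase for the 2-pyridyl member, 13.1 kcal/mol, is lower than that for the hydrogen member, 17.4 kcal/mol.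

What do the transition states look like? The 2-pyridyl group stands on C9. The bond to ask about is C5-C9. C5-C9 at the transition state of the 2-pyridyl member, 2.57 Å, is longer than that bond at the transition state of the hydrogen member, 2.24 Å. Then comes the bond at the other end: C1-C7 at the transition state of the 2-pyridyl member, 1.98 Å, is shorter than that bond at the transition state of the hydrogen member, 2.19 Å. Within the hydrogen member, C1-C7 at the transition state of the hydrogen member, 2.19 Å, is shorter than C5-C9, 2.24 Å. Within the 2-pyridyl member, C1-C7 at the transition state of the 2-pyridyl member, 1.98 Å, is shorter than C5-C9, 2.57 Å.

How far has each bond come? Bond orders are Wiberg bond orders in the IAO basis, at B3LYP-D3(BJ)/def2-SVP. C1-C7 and C5-C9 are about equally far along at the transition state of the hydrogen member. At the transition state of the 2-pyridyl member, C5-C9 is less advanced than C1-C7. Across both bonds, the mean share of their change in bond order that the two forming bonds have made at the transition state of the hydrogen member, 33%, and that at the transition state of the 2-pyridyl member, 33%, are about the same.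

How evenly do the two bonds change? The synchronicity at the transition state of the 2-pyridyl member, 0.57, is smaller than that at the transition state of the hydrogen member, 0.93. As for the place on the path, the transition state is early in both members.

Where does the step end? The reaction energy in electronic energy between the separate, relaxed molecules of the two sides at ωB97M-V/def2-TZVP//B3LYP-D3(BJ)/def2-SVP in the gas phase for the hydrogen member, -40.9 kcal/mol, and that for the 2-pyridyl member, -41.8 kcal/mol, are about the same.

Does the C5-C9 distance go along with the barrier here?

In this pair the lower barrier in electronic energy above the separated molecules at ωB97M-V/def2-TZVP//B3LYP-D3(BJ)/def2-SVP in the gas phase goes with the longer C5-C9 distance at the transition state.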